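Which way does the trifluoromethyl group turn when the ring of `CC1=C(C)[C@@H](C(F)(F)F)C1=O` opens, and how high is the barrier each way?

Let us begin with the drawing and take it atom by atom. The labelled structure `C[C:9]1=[C:7](C)[C@@H:5](C(F)(F)F)[C:3]1=O` is a four-membered ring made of C3, C5, C7 and C9. C3 carries the carbonyl oxygen. C5, its neighbour, carries one hydrogen and the trifluoromethyl group. C7 and C9 share the ring's double bond, and each of them carries a methyl group. C9 is bonded to C3, and this completes the ring.

Now look at what has to change. Here is the whole step: `C[C:9]1=[C:7](C)[C@@H:5](C(F)(F)F)[C:3]1=O>>C[C:9](/[C:7](C)=[CH:5]\C(F)(F)F)=[C:3]=O`. The ring bond C3-C5 breaks. C3-C9 rises to a double bond, C7-C5 rises to a double bond, and C9-C7 drops to a single bond. The ring is gone, a ketene unit stands at C3 and C9, and a new alkene stands at C5 and C7.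

The same bonds change on both paths, and the fork lies in the geometry of that new alkene. The Z-alkene path ends in `C[C:9](=[C:3]=O)/[C:7](C)=[CH:5]\C(F)(F)F`, with the trifluoromethyl group cis to C9. The E-alkene path ends in `C[C:9](=[C:3]=O)/[C:7](C)=[CH:5]/C(F)(F)F`, with that group trans to C9.

Consider what a forecaster working from the drawings alone expected. The forecaster pictured the two paths as two rotations at C5. An outward turn of the trifluoromethyl group would lead to the E-alkene, and an inward turn would lead to the Z-alkene. The forecaster reasoned that an inward turn would press the filled orbital of the breaking bond against that group. The forecaster argued that the group would also be pushed toward C9 and its methyl group. The hydrogen on C5 should take the inward position readily. The forecaster judged that the trifluoromethyl group would offer no orbital able to help an inward turn. The forecaster expected that the E-alkene transition state would lie below the Z-alkene one, and it guessed a figure for the gap between them.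

Energies are given in electronic energy at ωB97M-V/def2-TZVP//B3LYP-D3(BJ)/def2-SVP in the gas phase, unless something else is named, and a barrier is counted from the reactant at its lowest located minimum. On the order of the two paths, the blind forecast that the E-alkene path would have the lower barrier holds: the barrier in electronic energy above the reactant at its lowest located minimum at ωB97M-V/def2-TZVP//B3LYP-D3(BJ)/def2-SVP in the gas phase on the Z-alkene path, 30.8 kcal/mol, is higher than that on the E-alkene path, 29.0 kcal/mol. As for the size of the gap, the blind forecast of 6.0 kcal/mol for the gap by which the E-alkene path would lie below the other, both barriers taken in electronic energy above the reactant at its lowest located minimum at ωB97M-V/def2-TZVP//B3LYP-D3(BJ)/def2-SVP in the gas phase, came out 4.2 kcal/mol too large. Set side by side, the E-alkene path is favoured over the Z-alkene path, of the paths computed, and the barrier in electronic energy above the reactant at its lowest located minimum at ωB97M-V/def2-TZVP//B3LYP-D3(BJ)/def2-SVP in the gas phase of the E-alkene path lies 1.8 kcal/mol below that of the Z-alkene path.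

Next, let us follow the ring bond to each saddle point. By bond order is meant the Wiberg bond order in the IAO basis, at B3LYP-D3(BJ)/def2-SVP. How far has C3-C5 come at each transition state? C3-C5 has made 67% of its change in bond order at the Z-alkene transition state, and C3-C5 has made 62% of its change in bond order at the E-alkene transition state. In the calculation, the transition state is late in both paths.

Turning to the two products, the reaction energy in electronic energy between the separate, relaxed molecules of the two sides at ωB97M-V/def2-TZVP//B3LYP-D3(BJ)/def2-SVP in the gas phase on the Z-alkene path, 8.4 kcal/mol, is higher than that on the E-alkene path, 5.1 kcal/mol. Last comes the geometry's own level, where the barrier in electronic energy above the reactant at its lowest located minimum at B3LYP-D3(BJ)/def2-SVP in the gas phase on the Z-alkene path, 28.6 kcal/mol, is higher than that on the E-alkene path, 26.3 kcal/mol.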